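`C[C:5](=[O:1])[N:8](c1ccc(C(F)(F)F)cc1)[SiH3:6]`

Let us put the molecule on the board and read it slowly. N8 carries three groups: a silyl group through Si6, a benzene ring with a trifluoromethyl group para to the nitrogen, and the acetyl carbon C5. C5 in turn bears a methyl group and a double bond to O1. So N8, C5 and O1 form a chain of three atoms, with the silicon attached at the nitrogen end. Si6 holds three hydrogens, and N8 is its only other neighbour.

Here is the step as drawn, reactant on the left and product on the right: `C[C:5](=[O:1])[N:8](c1ccc(C(F)(F)F)cc1)[SiH3:6]>>C/[C:5]([O:1][SiH3:6])=[N:8]\c1ccc(C(F)(F)F)cc1`. As drawn, from left to right, this step is a 1,3-shift of a silyl group from nitrogen to oxygen.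

Reading the two sides against each other, we can see which bonds must change. The atoms on each side of the arrow are the same. The new bond Si6-O1 forms, and Si6-N8 breaks. In the drawing, C5-O1 drops to a single bond, and N8-C5 rises to a double bond. On the right, N8 has two neighbours, the ring and C5. The ring stays on N8, the methyl group stays on C5, and the trifluoromethyl group takes no part in the bonds that change as drawn.

The rest belongs to the path, and we walk it from the reactant end to the product end. Two conventions come in here. Unless something else is named, an energy here is an electronic energy at B3LYP-D3(BJ)/def2-SVP in the gas phase, and a barrier is counted from the minimum at the reactant end of the path. For the bonds, the charges are IAO charges and the bond orders are of Wiberg's kind, in the IAO basis.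

Our eyes go to Si6 and its two partners, N8 and O1: at 2% of the stretch of the path in which the bonds change the electronic energy at B3LYP-D3(BJ)/def2-SVP in the gas phase is 1.8 kcal/mol above the minimum at the reactant end of the path, with Si6-O1 at 2.46 Å (bond order 0.11), Si6-N8 at 1.83 Å (0.75).

Where does the transition state lie? The transition state lies at 43% of the stretch of the path in which the bonds change. Judged by how far the bond changes have come, the transition state is central. Along the path the bonds change in one stage.

How high does that saddle point stand? The calculation finds a barrier of 11.8 kcal/mol in electronic energy above the minimum at the reactant end of the path at B3LYP-D3(BJ)/def2-SVP in the gas phase. Beside it stands a barrier of 10.3 kcal/mol in electronic energy above the minimum at the reactant end of the path at ωB97M-V/def2-TZVP//B3LYP-D3(BJ)/def2-SVP in the gas phase.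

What do the two bonds at Si6 look like at the transition state? At 43% of the stretch of the path in which the bonds change the electronic energy at B3LYP-D3(BJ)/def2-SVP in the gas phase is 11.8 kcal/mol above the minimum at the reactant end of the path, with Si6-O1 at 1.94 Å (bond order 0.44), Si6-N8 at 2.04 Å (0.46).

We go on along the path, and Si6 remains the atom to watch: at 99% of that stretch the energy is 3.6 kcal/mol, with Si6-O1 at 1.74 Å (bond order 0.70), Si6-N8 at 2.57 Å (0.11). For the step as a whole, the calculation has a reaction energy of 1.7 kcal/mol in electronic energy between the minima at the two ends of the path at B3LYP-D3(BJ)/def2-SVP in the gas phase.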